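Start with what sits on and next to the reacting atoms in `CC(C)(C)C=[C:6]=[O:8].C[C:4](F)=[C:5]=O>>CC(C)(C)/C=[C:6]1\[O:8][C:5](=O)[C@@:4]1(C)F`: you find a tert-butyl group one atom away from C6, and a methyl group and a fluorine directly on C4. The step drawn here, read from left to right, is a [2+2] cycloaddition of two ketenes to a 4-alkylidene beta-lactone (the diketene type).

Take the left-hand molecule, `CC(C)(C)C=[C:6]=[O:8]`. What is it? It is a ketene whose terminal carbon carries one hydrogen and the tert-butyl group. C6 is its central carbon, double-bonded to O8 on one side and to that terminal carbon on the other. Now look at the partner, `C[C:4](F)=[C:5]=O`. It is a ketene too, but here the terminal carbon, C4, is itself a reacting atom, with no hydrogen on it. C5 is the central carbon, double-bonded to C4 and to an oxygen that carries no label.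

Which atoms join? C4 of the second ketene meets C6 of the first, and C5 of the second meets O8 of the first. Two bonds form: C4-C6 and C5-O8. What happens to the double bonds? C4-C5 drops to a single bond, and C6-O8 drops to a single bond.

What do you get? The product, `CC(C)(C)/C=[C:6]1\[O:8][C:5](=O)[C@@:4]1(C)F`, has a new four-membered ring made of C4, C6, O8 and C5. In it C4 bears the methyl group and the fluorine, C5 bears the carbonyl oxygen, and C6 bears a double bond outside the ring to the carbon with the tert-butyl group.

On geometries from B3LYP-D3(BJ)/def2-SVP throughout: electronic energies in the gas phase, with barriers from the separated molecules. Between M06-2X/def2-TZVP and ωB97M-V/def2-TZVP this step's barrier moves by -0.6 kcal/mol: from 15.0 kcal/mol to 14.4 kcal/mol. Of its class 266 steps are computed alike: for them that move has a median of -0.9 kcal/mol, and eight of ten lie between -1.8 kcal/mol and -0.3 kcal/mol: this step lies inside that span. For a next step of this class computed alike: add the class's median to the barrier at M06-2X/def2-TZVP and allow for 0.9 kcal/mol: so near the sum came to the barrier at ωB97M-V/def2-TZVP in eight of ten or more of these steps. For this step the sum is 14.1 kcal/mol and the barrier at ωB97M-V/def2-TZVP 14.4 kcal/mol: 0.3 kcal/mol apart, within the allowance.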